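The bonds to be made and broken can be read from the labels in `COC(=O)[CH:8]=[N+:1]=[N-:3].C/[CH:7]=[CH:5]/C=O>>COC(=O)[C@@H:8]1[N:1]=[N:3][C@H:5](C=O)[C@H:7]1C`. As drawn, from left to right, this step is a 1,3-dipolar cycloaddition of a diazo compound to an alkene.

Two bonds form: C8-C7 and N3-C5. No bond is lost outright, and two others change their order as drawn: C8-N1 drops to a single bond, and C7-C5 drops to a single bond.

One reactant is methyl diazoacetate. Its reacting chain runs C8, N1, N3. C8 carries one hydrogen and the methyl ester group, N1 carries the formal positive charge, and N3 carries the formal negative charge. The other reactant is crotonaldehyde, drawn as the trans alkene, with its carbon-carbon double bond between C7 and C5. C7 carries one hydrogen and a methyl group; C5 carries one hydrogen and the aldehyde group.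

The labels fix the pairing of the ends. The carbon end of the diazo chain, C8, is joined to the methyl-bearing alkene carbon, C7. The terminal nitrogen, N3, is joined to the aldehyde-bearing carbon, C5. The ester group, the aldehyde group and the methyl group have no bond that changes.

What is new in the product is a neutral five-membered ring of C8, N1, N3, C5 and C7. N1 and N3 are joined in it by a double bond and carry no formal charge. C8 bears the ester group, C5 the aldehyde group and C7 the methyl group, each with one hydrogen, and all three ring carbons are drawn as defined stereocentres.

Counted from the separated molecules: electronic energies, gas phase, geometries from B3LYP-D3(BJ)/def2-SVP throughout. The barrier of this step: 10.3 kcal/mol at B3LYP-D3(BJ)/def2-SVP; 15.5 kcal/mol at ωB97M-V/def2-TZVP; the move, +5.2 kcal/mol. Of its class 633 steps are computed alike: for them that move has a median of +4.0 kcal/mol, and eight of ten lie between +3.2 kcal/mol and +5.8 kcal/mol: this step lies inside that span. In eight of ten or more of these steps the class's median, added to the barrier at B3LYP-D3(BJ)/def2-SVP, gave the barrier at ωB97M-V/def2-TZVP to within 1.8 kcal/mol: on a next step of the class computed alike allow for that much. On this step itself 10.3 kcal/mol with the median added gives 14.3 kcal/mol, 1.2 kcal/mol from the 15.5 kcal/mol at ωB97M-V/def2-TZVP: within that allowance.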